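A sceptic starts with what can be checked, and here that means the frontier orbitals of the two molecules, once the molecules themselves are on the table. The step as drawn is `c1csc([C:2]#[N+:1][O-:7])c1.CN(C)[C:9]#[C:6]C>>CN(C)[c:9]1[o:7][n:1][c:2](-c2cccs2)[c:6]1C`. As drawn, from left to right, this step is a 1,3-dipolar cycloaddition of a nitrile oxide to an alkyne. Partner A is `[O-:7][N+:1]#[C:2]c1cccs1`, which bears N1, C2 and O7, and partner B is `C[C:6]#[C:9]N(C)C`, which bears C6 and C9. Partner A has the HOMO of partner A at -6.3 eV at B3LYP-D3(BJ)/def2-SVP and the LUMO of partner A at -1.7 eV at B3LYP-D3(BJ)/def2-SVP. Partner B has the HOMO of partner B at -5.2 eV at B3LYP-D3(BJ)/def2-SVP and the LUMO of partner B at 1.5 eV at B3LYP-D3(BJ)/def2-SVP. Which pairing of a filled with an empty orbital has the narrower gap? The gap from the HOMO of partner A to the LUMO of partner B at B3LYP-D3(BJ)/def2-SVP, 7.8 eV, is larger than the gap from the HOMO of partner B to the LUMO of partner A at B3LYP-D3(BJ)/def2-SVP, 3.5 eV.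

That settles nothing yet about the bonds, so the structures come next. Two bonds form, C2-C6 and O7-C9, and the product has a five-membered ring of C2, C6, C9, O7 and N1. C2-N1 and C6-C9 are each drawn triple on the left and double on the right. C2 carries the thiophene ring, C6 a methyl group and C9 the dimethylamino group. Is there an intermediate on the way? The path runs in one stage.

What, then, does the saddle point look like, and how far has each bond come? Charges are IAO charges and bond orders are Wiberg bond orders in the IAO basis, at B3LYP-D3(BJ)/def2-SVP. The optimised structure has C2-C6 at 2.17 Å and O7-C9 at 2.79 Å at the transition state. For comparison, the ring in the product has C2-C6 measuring 1.44 Å at the product end of the path and O7-C9 measuring 1.35 Å. In bond order, C2-C6 stands at 23% of its change in bond order at the transition state, and O7-C9 stands at 9% of its change in bond order. Along the path O7-C9 lags behind C2-C6. And the bonds of the two partners that are already there? The saddle point has N1-O7 with a bond order of 1.38 at the transition state, C2-N1 with a bond order of 2.04 and C6-C9 with a bond order of 2.37. Where on the path does this point lie? On average the two forming bonds stand at 16% of their change in bond order, and this is an early transition state.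

Do the charges show electrons moving between the partners? On partner B the path has C9 with a charge of 0.00 e at the reactant end of the path, then C9 with a charge of 0.06 e at the transition state. On partner A it has O7 with a charge of -0.36 e at the reactant end of the path, then O7 with a charge of -0.41 e at the transition state.

Only now is it worth asking what the climb costs. In what follows, here the level is ωB97M-V/def2-TZVP//B3LYP-D3(BJ)/def2-SVP in the gas phase, energies are told in free energy (low modes after Grimme, 1 atm) and a barrier is measured from the complex of the two partners, save where something else is named. The calculation gives a barrier of 18.7 kcal/mol in free energy (low modes after Grimme, 1 atm) above the complex of the two partners at ωB97M-V/def2-TZVP//B3LYP-D3(BJ)/def2-SVP in the gas phase. And where does the step end? It closes with a reaction energy of -75.4 kcal/mol in free energy (low modes after Grimme, 1 atm) between the minima at the two ends of the path at ωB97M-V/def2-TZVP//B3LYP-D3(BJ)/def2-SVP in the gas phase.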